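`Cl[C:1][CH2:2]c1ccco1`

Start with the bonds you have to make and break: H2-C1 has to be made and H2-C2 has to be broken in this reaction, `Cl[C:1][CH2:2]c1ccco1>>Cl/[CH:1]=[CH:2]/c1ccco1`. As drawn, from left to right, this step is a 1,2-shift of hydrogen in a singlet carbene. What are you looking at on the left? The reactant, `Cl[C:1][CH2:2]c1ccco1`, is a neutral molecule with a chain of two carbons, C1 and C2, on a furan ring. C1 is the carbene carbon: it carries a chlorine atom and C2, and those two bonds are all it has, with no hydrogen on it. And what does C2 carry? Four bonds: one to C1, one to a carbon of the furan ring, one to H2 and one to another hydrogen, which has no label. The ring is five-membered, with four carbons and one oxygen, and the ring carbon joined to C2 is a direct neighbour of the oxygen. Which hydrogen takes part? H2, one of the two on C2; the other one stays on C2 as drawn. Does the ring take part? As drawn, none of its bonds changes, and the chlorine stays on C1. What is new in the product, `Cl/[CH:1]=[CH:2]/c1ccco1`? H2-C1 is the new bond and C2-C1 rises to a double bond; C1 now bears chlorine and the former H2, C2 bears the furan ring and its one hydrogen, and chlorine and ring are drawn trans across that double bond. Gas phase, electronic energies, barriers from the reactant at its lowest located minimum; the geometries come from B3LYP-D3(BJ)/def2-SVP. This step's barrier is 8.3 kcal/mol at B3LYP-D3(BJ)/def2-SVP and 8.6 kcal/mol at ωB97M-V/def2-TZVP: it moves by +0.3 kcal/mol. The class's own record, 117 steps computed alike: a median move of +0.8 kcal/mol, eight of ten from -0.7 kcal/mol to +2.2 kcal/mol: this step lies inside that span. A next step of this class computed alike: its barrier at B3LYP-D3(BJ)/def2-SVP plus the class's median, give or take 1.5 kcal/mol, is what to expect at ωB97M-V/def2-TZVP: it held in eight of ten or more of these steps. For this step the sum is 9.1 kcal/mol and the barrier at ωB97M-V/def2-TZVP 8.6 kcal/mol: 0.5 kcal/mol apart, within the allowance; without the median added the miss is 0.3 kcal/mol; this step is itself among the 117 steps counted.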